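`N#CC[N:9]=[N+:2]=[N-:8].[CH:4]#[CH:6]`

Two new bonds form, N9-C4 and N8-C6, and no bond breaks outright: N2-N8 and C4-C6 go down in bond order and remain as links of the new ring. Those four bonds are the whole of the change.

The azide is azidoacetonitrile, `N#CC[N:9]=[N+:2]=[N-:8]`. Its three nitrogen atoms make an unbranched chain, N9, N2, N8, with a formal positive charge on the middle atom N2 and a formal negative charge on the terminal atom N8. N9 is the nitrogen that bears the substituent. That substituent is a cyanomethyl group: a methylene carbon bonded directly to N9, with the cyano group on the methylene carbon. The cyano group therefore stands one atom away from N9, and its own triple bond is no part of the change.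

The second molecule is ethyne, `[CH:4]#[CH:6]`. It consists of two carbon atoms, C4 and C6, joined by a triple bond, and each of them carries one hydrogen and no substituent. Its two ends are alike as drawn, so exchanging them gives one and the same product.

The product is a triazole, `N#CC[n:9]1[cH:4][cH:6][n:8][n:2]1`, whose five-membered ring holds three nitrogen atoms and two carbon atoms. Going round the ring, the atoms stand in the order N9, N2, N8, C6, C4, and C4 is bonded back to N9. The cyanomethyl group stays on N9, with its cyano group intact, while N2 and N8 carry no substituent. C4 and C6 each keep their one hydrogen, now as ring carbons. As drawn, the product has no formal charges.

As drawn, this reaction is a 1,3-dipolar cycloaddition of an azide to an alkyne; a card of that class is counted over 56 such reactions that we have computed ourselves, each with a path that joins its two ends; all of them pair an azide with an internal alkyne or ethyne. The level is ωB97M-V/def2-TZVP//B3LYP-D3(BJ)/def2-SVP in the gas phase, the energies are electronic, and a barrier counts from the separated molecules. On the card the middle eight tenths of the barriers run from 15.1 kcal/mol to 21.6 kcal/mol, around a median of 20.0 kcal/mol. Tried on its own members, each left out in turn, the median of the others misses the calculated barrier by 2.0 kcal/mol on the mean; 75% of these estimates lie within two kcal/mol. This reaction's own estimate, made without it, is 20.0 kcal/mol. The calculation gives a barrier of 18.6 kcal/mol. Among the card's barriers this one lies inside the span that holds eight of ten. The estimate missed by 1.4 kcal/mol, too high; that is smaller than the card's mean error of 2.0 kcal/mol. At the saddle point, for N9-C4 eight of ten of the card's reactions have 2.15 Å to 2.30 Å, the card estimates 2.23 Å, and the calculation gives 2.21 Å; for N8-C6 eight of ten of the card's reactions have 2.12 Å to 2.25 Å, the card estimates 2.16 Å, and the calculation gives 2.16 Å. As judged by how far its bonds have changed, the saddle point is early.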